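The path opens at its reactant end, with every bond still as drawn on the left of the reaction `COC(=O)[CH:5]=[N+:7]=[N-:4].CC(=O)[C:8]#[CH:9]>>COC(=O)[C@@H:5]1[N:7]=[N:4][C:8](C(C)=O)=[CH:9]1`. The two molecules on that side are `COC(=O)C=[N+]=[N-]`, methyl diazoacetate, and `C#CC(C)=O`, a terminal alkyne, and the right side holds `COC(=O)[C@H]1C=C(C(C)=O)N=N1`. As drawn, from left to right, this step is a 1,3-dipolar cycloaddition of a diazo compound to an alkyne.

In the diazo compound, the atoms C5, N7 and N4 stand in a row, joined by two bonds drawn double. N7, the central atom, carries the formal positive charge, and the terminal N4 carries the formal negative charge. C5 is the carbon of that row: it bears one hydrogen and a methyl ester group, attached through the carbonyl carbon of the ester. In the alkyne, C8 and C9 are joined by the triple bond. C9 is the terminal carbon and bears one hydrogen. C8 bears an acetyl group, attached through its carbonyl carbon, so that a carbonyl group stands directly next to the triple bond. The methoxy part of the ester and the methyl of the acetyl group stay as drawn throughout.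

Reading across to the product, C5-C9 forms: this new bond joins the carbon bearing the ester group to the carbon bearing the hydrogen. N4-C8 forms as well: this new bond joins the terminal nitrogen to the carbon bearing the acetyl group. Two bonds form, then, and no bond breaks. C5-N7 drops to a single bond. C9-C8, triple on the left, is double on the right. N7-N4 is drawn double on both sides.

The product is a five-membered ring of C5, N7, N4, C8 and C9, with C9 standing between C5 and C8. C5 now has four neighbours: its hydrogen, the ester group, N7 and C9. The acetyl group stands on C8, a carbon of the ring's carbon-carbon double bond and a neighbour of N4. The two ends of the reaction give the bonds that differ; the extent of each change along the path lies outside what the drawn structures give. At the saddle point the reacting atoms form a ring of five atoms.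

Counted from the complex of the two partners, the energies are electronic, at B3LYP-D3(BJ)/def2-SVP in the gas phase; how far a bond has come is measured by the share made of its change in Wiberg bond order from end to end of the path. This step's barrier is 17.9 kcal/mol and its reaction energy -41.6 kcal/mol. The saddle point in numbers: C5-C9 2.10 Å (bond order 0.38) and N4-C8 2.43 Å (bond order 0.21). On the mean the two forming bonds have come 28% of their way at the saddle point; the 233 steps of its class computed alike show a median of 27%, eight of ten between 23% and 30%: this step lies inside that span. Cut in two at their median reaction energy, -44.0 kcal/mol, these steps part so: the more downhill half has its saddle points at a median of 25%, the other half at 28%: in this class the bonds have come less far at the saddle points of the more downhill steps; this step is of the less downhill half. Its class beside two others computed alike, in the order of their median reaction energies; each gives that median and the median of how far the bonds have come at the saddle points: this step's own class, 233 steps: -44.0 kcal/mol, 27%; 45 steps of the kind a 1,3-dipolar cycloaddition of an azimine to an alkene: -26.9 kcal/mol, 39%; 34 steps of the kind a [2+2] cycloreversion of a beta-lactam to an alkene and an isocyanate: +13.8 kcal/mol, 66%. A next step of this step's class has 4 points to allow for around the class's median: eight of ten or more of its steps keep within that; less far the more downhill that next step is.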